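`CO[C:5](=[CH2:1])[O:4][CH2:7][C:3](c1ccncc1)=[CH2:8]`

What does exchanging the 4-pyridyl group on C3 for a pentafluoroethyl group do to the barrier of this rearrangement and to its transition state?

The 4-pyridyl reaction as drawn is `CO[C:5](=[CH2:1])[O:4][CH2:7][C:3](c1ccncc1)=[CH2:8]>>CO[C:5]([CH2:1][CH2:8][C:3](c1ccncc1)=[CH2:7])=[O:4]`, and the pentafluoroethyl member starts from `[CH2:1]=[C:5](OC)[O:4][CH2:7][C:3](=[CH2:8])C(F)(F)C(F)(F)F`. In both reactants C5 carries the methoxy group, O4 and the methylene end C1. O4 is joined through C7 to C3, and C3 carries the varied group and the methylene end C8. As drawn, C1-C8 forms and O4-C7 breaks. C7-C3 and O4-C5 rise to double bonds, while C3-C8 and C1-C5 drop to single bonds. At the transition state of both members the reacting atoms form a chair ring of six atoms: C1, C5, O4, C7, C3 and C8. The varied group therefore stands on a ring atom that is in neither of the two drawn bond changes, and that atom is next to C7 and C8.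

From these structures the forecaster pictured the allyl fragment C7-C3-C8 taking on partial positive character at the transition state. It reasoned that the 4-pyridyl ring would stay in conjugation and offer pi stabilization to that fragment, probably a mistake as regards the positive charge, since the ring is electron-poor and stands on the middle carbon, while an allyl unit bears such charge mainly at its ends. It reasoned that the pentafluoroethyl group would pull density away from the same fragment and destabilize the transition state. It also reasoned that a group on the central allyl carbon would transmit its effect less strongly than one at a bond-forming terminus. The forecaster expected the 4-pyridyl member to have the lower barrier by a moderate amount.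

Unless something else is named, an energy here is an electronic energy at ωB97M-V/def2-TZVP on geometries from B3LYP-D3(BJ)/def2-SVP in the gas phase and a barrier is counted from the reactant at its lowest located minimum. On the direction of the effect, the blind forecast that the 4-pyridyl member would have the lower barrier does not hold: the barrier in electronic energy above the reactant at its lowest located minimum at ωB97M-V/def2-TZVP//B3LYP-D3(BJ)/def2-SVP in the gas phase for the pentafluoroethyl member, 22.8 kcal/mol, is lower than that for the 4-pyridyl member, 23.9 kcal/mol. The blind forecast of 2.5 kcal/mol for the gap by which the 4-pyridyl member would lie below the other, both barriers taken in electronic energy above the reactant at its lowest located minimum at ωB97M-V/def2-TZVP//B3LYP-D3(BJ)/def2-SVP in the gas phase, came out 3.6 kcal/mol too large. For the exchange on C3, the barrier in electronic energy above the reactant at its lowest located minimum at ωB97M-V/def2-TZVP//B3LYP-D3(BJ)/def2-SVP in the gas phase of the pentafluoroethyl member lies 1.1 kcal/mol below that of the 4-pyridyl member.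

Now the two transition states. The bonds to ask about are C1-C8, which ends at C8, and O4-C7, which ends at C7. Both of these ends are neighbours of C3. By bond order is meant the Wiberg bond order in the IAO basis, by charge the IAO charge, at B3LYP-D3(BJ)/def2-SVP. For these two bonds and the atoms at their ends, the two members are about the same in the share of its change in bond order that C1-C8 has made, the share of its change in bond order that O4-C7 has made, the charge on C1, the charge on O4, the charge on C7 and the charge on C8, all at the transition state. As for the place of the saddle point on the path, the transition state is early in both members.

The step ends at `C=C(CCC(=O)OC)c1ccncc1` and `C=C(CCC(=O)OC)C(F)(F)C(F)(F)F`, and for these two products the reaction energy in electronic energy between the reactant and the product, each at its lowest located minimum at ωB97M-V/def2-TZVP//B3LYP-D3(BJ)/def2-SVP in the gas phase for the 4-pyridyl member, -37.2 kcal/mol, and that for the pentafluoroethyl member, -36.5 kcal/mol, are about the same. The barriers from the level of the geometries complete the answer: the barrier in electronic energy above the reactant at its lowest located minimum at B3LYP-D3(BJ)/def2-SVP in the gas phase for the 4-pyridyl member, 20.5 kcal/mol, and that for the pentafluoroethyl member, 19.8 kcal/mol, are about the same.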